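What has to be made and broken in `CC(C)O[C:1]1=[CH:3][C@@:9](C)([C:2](C)=O)[CH:4]=[CH:7]1>>CC(C)O[C:1]1=[CH:7][CH:4]=[C:9](C)[C@@H:3]1[C:2](C)=O`?

C2-C3 has to be made and C2-C9 has to be broken. As drawn, from left to right, this step is a [1,5]-sigmatropic shift of an acyl group around a cyclopentadiene ring.

Start with the reactant. Its five-membered ring runs through C1, C3, C9, C4 and C7 and closes back on C1, and all five ring atoms are carbon. C1 carries an isopropoxy group through its oxygen and is double-bonded to C3, which bears one hydrogen. C4 and C7 each bear one hydrogen and share the other double bond of the ring. C9 is the saturated ring atom: it holds a methyl group and an acetyl group, and it carries the stereo mark of the drawing. C2 is the carbonyl carbon of that acetyl group, and it keeps its methyl group and its doubly bonded oxygen on both sides of the arrow.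

C3 and C9 are neighbours in the ring, so C2 is bonded to one of two directly joined ring atoms in the reactant and to the other in the product. Four ring bonds change order as well. C3-C1 drops to a single bond, and so does C7-C4. C1-C7 rises to a double bond, and so does C9-C4. The isopropoxy group stays on C1 and the methyl group stays on C9. No hydrogen changes atoms, no atom carries a formal charge, and reactant and product are isomers, one molecule on each side of the arrow.

New in the product is the saturated ring atom C3, which bears its hydrogen, the acetyl group and the stereo mark, and C9, now a doubly bonded ring atom with its methyl group.

Both barriers count from the reactant at its lowest located minimum, at B3LYP-D3(BJ)/def2-SVP, with geometries and harmonic frequencies of that level, as an ideal gas at 298.15 K and 1 atm; in this class one molecule passes through the saddle point. The Gibbs free energy of activation is the electronic barrier plus the changes in zero-point energy and thermal enthalpy, plus the entropy term, which is minus the temperature times the change in entropy. 27.5 kcal/mol in electronic energy, 26.8 kcal/mol in free energy: a correction of -0.7 kcal/mol. Over 145 counted reactions of the class: a median of -0.6 kcal/mol, -1.4 kcal/mol to +0.1 kcal/mol for four in five; here it lies inside that range. Among these reactions a correction of -0.6 kcal/mol brought the electronic barrier to the one in free energy, within a margin of 0.8 kcal/mol, in at least four cases in five. For this reaction the median correction gives 26.9 kcal/mol, the computed barrier 26.8 kcal/mol: a gap of 0.1 kcal/mol, inside the margin.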